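What stays the same in both reactions is the carbon frame and the move made on it, as drawn for the hydroxy member, `C/[C:8](N)=[C:6](/C)[CH:9](O)[OH:1]>>C[C:8](N)([OH:1])/[C:6](C)=[CH:9]/O`, and for the hydrogen member, `C/[C:8](N)=[C:6](/C)[CH2:9][OH:1]>>C[C@:8](N)([OH:1])[C:6](C)=[CH2:9]`. C8 carries a methyl group and an amino group and is double-bonded to C6. C6 carries a methyl group and is joined to C9, and C9 holds the hydroxy oxygen O1. In both reactions that oxygen travels from one end of the frame to the other: C8-O1 forms and C9-O1 breaks, while the bond between C6 and C8 drops to a single bond and C9-C6 rises to a double bond. The reacting atoms form a ring of four atoms at the transition state. In both products C8 ends up with methyl, amino and hydroxy groups on one carbon.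

One thing differs. In the hydroxy member C9 carries a second hydroxy group beside O1, and in the hydrogen member a hydrogen stands in that place. The varied group therefore sits directly on an atom that loses a bond, and it stays there to the end of the step. What does this one swap do to the barrier? What happens to the bond at the changed carbon, and to the new bond at the other end? Where does each reaction finish?

What follows is electronic energy at ωB97M-V/def2-TZVP on geometries from B3LYP-D3(BJ)/def2-SVP in the gas phase wherever nothing else is named, with each barrier counted from the minimum at the reactant end of the path. For this pair of reactions, going from the hydrogen member to the hydroxy member lowers the barrier in electronic energy above the minimum at the reactant end of the path at ωB97M-V/def2-TZVP//B3LYP-D3(BJ)/def2-SVP in the gas phase by 2.8 kcal/mol, from 55.5 kcal/mol to 52.7 kcal/mol.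

Now the transition states, one bond at a time. The changed carbon is C9, and the bond to look at there is the one that breaks. In the calculation, C9-O1 at the transition state of the hydrogen member, 2.31 Å, is longer than that bond at the transition state of the hydroxy member, 2.18 Å. At the other end of the move, O1 is arriving on C8. For the new bond, C8-O1 at the transition state of the hydroxy member, 2.21 Å, is shorter than that bond at the transition state of the hydrogen member, 2.41 Å.

Which of the two bonds has come further within each member? The bond orders are of Wiberg's kind, in the IAO basis, at B3LYP-D3(BJ)/def2-SVP. Taking the members in turn, C9-O1 is further along than C8-O1 at the transition state of the hydrogen member, and at the transition state of the hydroxy member, C9-O1 is further along than C8-O1. Along the path, the transition state is central in both members. How much of the change has been made overall, and how evenly? Here the two members are about the same in the mean share of their change in bond order that the two forming and breaking bonds have made and the synchronicity, all at the transition state.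

Next comes the far end of the path. The reaction energy in electronic energy between the minima at the two ends of the path at ωB97M-V/def2-TZVP//B3LYP-D3(BJ)/def2-SVP in the gas phase for the hydrogen member, -2.9 kcal/mol, is lower than that for the hydroxy member, 0.6 kcal/mol.

The method behind the geometries gives barriers of its own. The hydrogen member has a barrier for the hydrogen member of 56.2 kcal/mol in electronic energy above the minimum at the reactant end of the path at B3LYP-D3(BJ)/def2-SVP in the gas phase. The hydroxy member has a barrier for the hydroxy member of 53.1 kcal/mol in electronic energy above the minimum at the reactant end of the path at B3LYP-D3(BJ)/def2-SVP in the gas phase.

Does the C9-O1 distance at the transition state go along with the barrier in this pair?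

In this pair the lower barrier in electronic energy above the minimum at the reactant end of the path at ωB97M-V/def2-TZVP//B3LYP-D3(BJ)/def2-SVP in the gas phase goes with the shorter C9-O1 distance at the transition state.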